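The frontier orbital energies of the two molecules in `c1ccc(CC[C:9]#[CH:8])cc1.C[S:4][OH:2]>>C[S@:4]([C:9](CCc1ccccc1)=[CH2:8])=[O:2]` are the natural entry to this case. Partner A is `[CH:8]#[C:9]CCc1ccccc1`, which bears C8 and C9, and partner B is `C[S:4][OH:2]`, which bears O2, H2 and S4. The level is ωB97M-V/def2-TZVP//B3LYP-D3(BJ)/def2-SVP in the gas phase and the energies are given in free energy (harmonic, 1 atm), unless something else is named; a barrier is counted from the complex of the two partners. For the isolated molecules, the calculation places the HOMO of partner A at -6.7 eV at B3LYP-D3(BJ)/def2-SVP and the LUMO of partner A at -0.3 eV at B3LYP-D3(BJ)/def2-SVP. Partner B has the HOMO of partner B at -6.1 eV at B3LYP-D3(BJ)/def2-SVP and the LUMO of partner B at -0.1 eV at B3LYP-D3(BJ)/def2-SVP. Which occupied orbital lies closer to an empty orbital of the other molecule? The gap from the HOMO of partner B to the LUMO of partner A at B3LYP-D3(BJ)/def2-SVP, 5.9 eV, is smaller than the gap from the HOMO of partner A to the LUMO of partner B at B3LYP-D3(BJ)/def2-SVP, 6.6 eV.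

In the drawn structures, C8 is the terminal alkyne carbon and bears one hydrogen, while C9 carries a chain of two methylene groups that ends in a phenyl ring. On the other side, S4 bears a methyl group and O2, and O2 bears H2. Two bonds must form, C8-H2 and C9-S4, and one must break, O2-H2. The triple bond C8-C9 becomes a double bond in the product, and sulfur ends up doubly bonded to O2. The step drawn here, read from left to right, is a syn addition of a sulfenic acid to an alkyne over five centres, giving the vinyl sulfoxide.

Several questions stay open at this point. Does H2 travel from O2 to C8 in one coordinated motion? How far has the carbon-sulfur contact come while that happens? In how many stages do the bonds change, and how much does the whole step cost?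

The optimised saddle point has lengths of 1.43 Å for C8-H2 and 2.41 Å for C9-S4 and 1.17 Å for O2-H2 at the transition state. For comparison, the path starts from an O2-H2 distance of 0.98 Å at the reactant end of the path and finishes with a C8-H2 distance of 1.09 Å at the product end of the path and a C9-S4 distance of 1.84 Å. The bond orders are of Wiberg's kind, in the IAO basis, at B3LYP-D3(BJ)/def2-SVP. In those terms the saddle point shows a C8-H2 bond order of 0.38 at the transition state, a C9-S4 bond order of 0.36 and an O2-H2 bond order of 0.50. Set against the ends of the path, on average the three forming and breaking bonds stand at 41% of their change in bond order, and the transition state is central. For the new bond to sulfur, C9-S4 has covered 43% of the way to its product bond order at the transition state. On the hydrogen's passage, along the path O2-H2 and C8-H2 change together, and at the transition state, O2-H2 and C8-H2 are about equally far along. Along the path the bonds change in one stage.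

The motion at the saddle point offers a further view of the same question. The structure has a single imaginary frequency of 988i cm-1. C8-H2 makes up 53% of the stretching of the three forming and breaking bonds in the imaginary mode, while O2-H2 makes up 47% of the stretching of the three forming and breaking bonds in the imaginary mode and C9-S4 makes up 1% of the stretching of the three forming and breaking bonds in the imaginary mode.

What does it cost, in electronic energy, to bend each molecule into its saddle-point shape? The electronic distortion energy of partner B at B3LYP-D3(BJ)/def2-SVP in the gas phase, 20.4 kcal/mol, is larger than that of partner A, 19.2 kcal/mol. The calculation sets against these costs an electronic interaction energy of -33.8 kcal/mol between the two distorted partners at the transition state at B3LYP-D3(BJ)/def2-SVP in the gas phase.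

How high, then, is the climb from the complex? It comes to a 19.6 kcal/mol barrier at ωB97M-V/def2-TZVP//B3LYP-D3(BJ)/def2-SVP in the gas phase, in free energy (harmonic, 1 atm), above the complex of the two partners. The step ends at `C=C(CCc1ccccc1)[S@@](C)=O`, with a -19.2 kcal/mol reaction energy at ωB97M-V/def2-TZVP//B3LYP-D3(BJ)/def2-SVP in the gas phase, in free energy (harmonic, 1 atm), between the minima at the two ends of the path.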